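Which bonds change in `COC(=O)[C:9](C(C)=O)=[N+:6]=[N-:8].FC(F)(F)[C:5]#[CH:1]>>COC(=O)[C@@:9]1(C(C)=O)[N:6]=[N:8][C:5](C(F)(F)F)=[CH:1]1`, and between which atoms?

The ring of atoms in which the bonds change holds five atoms at the saddle point: C9, N6, N8, C5 and C1. As drawn, from left to right, this step is a 1,3-dipolar cycloaddition of a diazo compound to an alkyne.

The diazo compound is `COC(=O)[C:9](=[N+:6]=[N-:8])C(C)=O`. Its C9 is the carbon of the diazo group and carries two further groups, a methyl ester group and an acetyl group, each joined to C9 through its carbonyl carbon. N6 is the inner nitrogen, double-bonded to C9 and drawn with a formal positive charge. N8 is the outer nitrogen, drawn with a formal negative charge. The alkyne is `[CH:1]#[C:5]C(F)(F)F`. Its triple bond joins C5 and C1: C5 carries the trifluoromethyl group, and C1 carries one hydrogen.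

Two bonds form. C9 of the diazo group bonds to C1 of the alkyne, and C9-C1 is a new bond. N8, at the other end of the diazo group, bonds to C5, and N8-C5 is a new bond. In the same step C9-N6 drops to a single bond, and C1-C5 drops from a triple to a double bond.

The product is `COC(=O)[C@:9]1(C(C)=O)[CH:1]=[C:5](C(F)(F)F)[N:8]=[N:6]1`, a ring closed by the two new bonds. Its C9 now has four single bonds, to N6, to C1 and to the ester and acetyl groups, and it is drawn as a stereocentre. The formal charges on N6 and N8 are gone. C5 and C1 now stand at the two ends of a ring double bond, with the trifluoromethyl group on C5 and the hydrogen on C1.

Counted from the separated molecules; in this class two molecules meet at the saddle point; all at B3LYP-D3(BJ)/def2-SVP in the gas phase, the geometries and harmonic frequencies too. Zero-point energy is what a molecule's vibrations keep at absolute zero; a barrier takes in its change from starting point to saddle point. A correction of +0.5 kcal/mol leads from 17.5 kcal/mol in electronic energy to 18.0 kcal/mol with zero-point energy. In the 227 reactions counted for this class the median correction is +0.8 kcal/mol, four in five from +0.5 kcal/mol to +1.2 kcal/mol. What to try on a further reaction of the class: add 0.8 kcal/mol, allow a margin of 0.4 kcal/mol; at least four cases in five stayed inside that. For this reaction the sum is 18.3 kcal/mol, the computed barrier 18.0 kcal/mol: a gap of 0.3 kcal/mol, inside the margin.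

How often such an estimate holds was counted on some computed cases of the class; for further cases it may hold less often.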